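Question: for the rearrangement `C[C:4](=O)[CH:1]=[C:8]=[O:6]>>C[C:4](=O)[O:6][C:8]#[CH:1]`, say which bonds change, in what sequence, where the saddle point lies on the path and what the climb costs.

Start with the drawn structures. In the reactant `C[C:4](=O)[CH:1]=[C:8]=[O:6]` the atom C4 is the carbonyl carbon of an acetyl group: it carries a methyl group, a doubly bonded oxygen and the atom C1. C1 bears one hydrogen and is doubly bonded to C8, and C8 is doubly bonded to the terminal oxygen O6. In the product `[CH:1]#[C:8][O:6][C:4](C)=O` the acetyl group sits on O6. C4-O6 forms and C4-C1 breaks. As drawn, C1-C8 goes from a double to a triple bond, and C8-O6 drops to a single bond. At the transition state the reacting atoms C4, C1, C8 and O6 form a ring of four atoms. The methyl group and the acetyl oxygen stay bonded to C4 on both sides of the arrow.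

What would one expect from the structures alone? The forecaster reasoned that O6 starts at a distance from C4 and that the acyl carbon would become available only once its bond to C1 has stretched. It therefore expected the loosening of C4-C1 to come before the closing of C4-O6. The forecaster thought that both changes would still pass through a single saddle point with no intermediate. The forecaster judged the product to lie above the conjugated reactant, and it expected the transition state to be late. The forecaster argued that a four-membered cyclic arrangement should be costly and that the energy of the product would add to the barrier it estimated.

Now follow the path from the reactant end. Two conventions are needed. For energies, unless something else is named, an energy here is an electronic energy at B3LYP-D3(BJ)/def2-SVP in the gas phase, and a barrier is counted from the minimum at the reactant end of the path. For the bonds, bond orders are Wiberg bond orders in the IAO basis and charges are IAO charges.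

The place to look at near the start of the stretch is the acetyl carbon and its two partners, C1 and O6: at 25% of the stretch of the path in which the bonds change the electronic energy at B3LYP-D3(BJ)/def2-SVP in the gas phase is 24.6 kcal/mol above the minimum at the reactant end of the path, with C4-O6 at 2.82 Å (bond order 0.04), C4-C1 at 1.56 Å (0.86).

The next thing to ask is where the top of the profile stands. The calculation answers that the transition state lies at 65% of the stretch of the path in which the bonds change. There, at the transition state, C4-C1 is further along than C4-O6. On the position of the saddle point, the blind forecast that the transition state would be late does not hold: judged by how far the bond changes have come, the transition state is central.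

Beyond the top, look again at the same two distances from C4: at 76% of the stretch of the path in which the bonds change the electronic energy at B3LYP-D3(BJ)/def2-SVP in the gas phase is 65.2 kcal/mol above the minimum at the reactant end of the path, with C4-O6 at 1.70 Å (bond order 0.57), C4-C1 at 2.65 Å (0.07).

How do the two bond changes stand to each other along the whole stretch? In the calculation C4-C1 is half changed at 46% of the stretch of the path in which the bonds change, and C4-O6 is half changed at 73% of that stretch. The blind forecast that C4-C1 would change before C4-O6 along the path holds: along the path C4-C1 changes before C4-O6. As to the number of stages, the forecast that the path would run in one stage holds: the path runs in one stage.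

What remains is the height of the climb. The path's own level gives a barrier in electronic energy above the minimum at the reactant end of the path at B3LYP-D3(BJ)/def2-SVP in the gas phase that comes to 75.1 kcal/mol. A single-point energy on the same geometries yields a barrier in electronic energy above the minimum at the reactant end of the path at ωB97M-V/def2-TZVP//B3LYP-D3(BJ)/def2-SVP in the gas phase that comes to 73.4 kcal/mol. Concerning the height, the blind forecast of 45.0 kcal/mol for the barrier in electronic energy above the minimum at the reactant end of the path at B3LYP-D3(BJ)/def2-SVP in the gas phase lies 30.1 kcal/mol under the calculated value.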